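At the reactant end of the path every bond still stands as drawn on the left of this reaction: `CNC(=O)[C@H]1C[C@@:6]2(C)[N:8]=[CH:5][C@@H:2]1[N:3]=[N:9]2>>CNC(=O)[C@H]1C[C:6](C)=[N:8][CH:5]=[CH:2]1.[N:3]#[N:9]`. The step drawn here, read from left to right, is a retro-Diels-Alder loss of dinitrogen from the bicyclic adduct of an azine and an alkene.

The reactant, `CNC(=O)[C@H]1C[C@@:6]2(C)[N:8]=[CH:5][C@@H:2]1[N:3]=[N:9]2`, is a single bicyclic molecule with two bridgehead carbons, C6 and C2. Three bridges of two atoms each run between them. One bridge consists of N3 and N9, joined by a double bond, with N3 on C2 and N9 on C6. The second consists of N8 and C5, also joined by a double bond, with N8 on C6 and C5 on C2. The third consists of two unlabelled carbons: a methylene group on C6, and on C2 a ring carbon that carries one hydrogen and the amide group. Any two bridges, with the bridgeheads, close a six-membered ring.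

C6 bears a methyl group and no hydrogen. C2 bears one hydrogen, and C5 bears one as well. N3, N9 and N8 carry no substituent. The amide group stands on none of the labelled atoms: its carbonyl carbon is joined to the unlabelled ring carbon next to C2, and its nitrogen bears a methyl group and one hydrogen. The methylene group lies between C6 and that amide-bearing carbon.

Two bonds break: C6-N9 and N3-C2. These are the two bonds that tie the nitrogen bridge to the bridgeheads, and with them gone N3 and N9 leave as a separate molecule, `[N:3]#[N:9]`. In that molecule N9-N3 rises to a triple bond. The atoms that stay make up `CNC(=O)[C@@H]1[CH:2]=[CH:5][N:8]=[C:6](C)C1`, a six-membered ring of C6, N8, C5, C2 and the two unlabelled carbons: five carbons and one nitrogen. Within this ring C6-N8 rises to a double bond, C2-C5 rises to a double bond, and C5-N8 drops to a single bond. C6 keeps its methyl group and C2 keeps its hydrogen. The amide group stays on its ring carbon, which remains a stereocentre as drawn, while C6 and C2 are stereocentres in the reactant alone.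

A bond's progress is the share made of its change in Wiberg bond order from end to end of the path; the energies, electronic, in the gas phase, at B3LYP-D3(BJ)/def2-SVP, count from the minimum at the reactant end of the path. 6.9 kcal/mol up to the saddle point, -34.5 kcal/mol from end to end of the path. The saddle point in numbers: C6-N9 1.80 Å (bond order 0.58) and N3-C2 1.83 Å (bond order 0.58). The 376 steps of its class, computed alike, have a median of 39% for how far the two breaking bonds have come at the saddle point, and eight of ten lie between 36% and 42%; here it is 38% on the mean: this step lies inside that span. Cut in two at their median reaction energy, -35.3 kcal/mol, these steps stand so: the more downhill half has its saddle points at a median of 38%, the other half at 39%: within a point of each other: in this class the two halves do not part; this step is of the less downhill half. Three classes, computed alike and ordered by their median reaction energies, each with that median and, behind it, the median of how far the bonds have come at its saddle points: this step's class, 376 steps: -35.3 kcal/mol, 39%; a gas-phase four-centre addition of a single alcohol molecule across the carbonyl group of a ketene, 30 steps: -10.6 kcal/mol, 49%; a [1,5]-sigmatropic shift of an acyl group around a cyclopentadiene ring, 184 steps: -2.7 kcal/mol, 49%. A next step of this step's class has 3 points to allow for around the class's median: eight of ten or more of its steps keep within that.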